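The question is how high the barrier of the step `COC[C:8]#[N+:7][C-:6](C)[C:3](C)=[O:1]>>COC[c:8]1[n:7][c:6](C)[c:3](C)[o:1]1` stands, and from where that number is counted.

The bond to be made is C8-O1, and as drawn no bond is broken. O1 and C8 stand at the two ends of the open chain O1, C3, C6, N7, C8, so joining them closes a ring. C3-O1 drops to a single bond, and C6-C3 rises to a double bond. C8-N7 is drawn as a triple bond on the left and as a ring bond on the right. The left side carries a formal plus charge on N7 and a formal minus charge on C6, and the right side carries no formal charge. C8 keeps its methoxymethyl group, and C6 and C3 keep a methyl group each. The product has a five-membered ring. As drawn, from left to right, this step is a ring closure of a C-acyl nitrile ylide to an oxazole.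

How high does the saddle point stand, and above which starting point? How far does that number move between levels of theory on the same geometries? What do the solvent models on hand do to it?

What follows is electronic energy at ωB97M-V/def2-TZVP on geometries from B3LYP-D3(BJ)/def2-SVP in the gas phase, with each barrier counted from the reactant at its lowest located minimum, wherever nothing else is named. On that count, the ring closure has a barrier that comes to 2.4 kcal/mol above the reactant at its lowest located minimum, in electronic energy at ωB97M-V/def2-TZVP//B3LYP-D3(BJ)/def2-SVP in the gas phase. The reactant end of the path also offers a starting point of its own, and the count from there yields a barrier that comes to 2.4 kcal/mol above the minimum at the reactant end of the path, in electronic energy at ωB97M-V/def2-TZVP//B3LYP-D3(BJ)/def2-SVP in the gas phase.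

Now the levels, side by side. With the saddle point and the minima on both sides kept as optimised at B3LYP-D3(BJ)/def2-SVP, the barrier in electronic energy above the reactant at its lowest located minimum in the gas phase comes to 3.3 kcal/mol at B3LYP-D3(BJ)/def2-SVP, 4.6 kcal/mol at M06-2X/def2-TZVP, 3.3 kcal/mol at ωB97X-D/6-311+G(d,p), 3.4 kcal/mol at ωB97X-D/def2-TZVP and 2.4 kcal/mol at ωB97M-V/def2-TZVP. Each shift is then taken against the level of the geometries. To begin with, going from B3LYP-D3(BJ)/def2-SVP to M06-2X/def2-TZVP//B3LYP-D3(BJ)/def2-SVP, in electronic energy in the gas phase, raises the barrier, counted from the reactant at its lowest located minimum, by 1.3 kcal/mol. Next, going from B3LYP-D3(BJ)/def2-SVP to ωB97X-D/6-311+G(d,p)//B3LYP-D3(BJ)/def2-SVP, in electronic energy in the gas phase, moves the barrier, counted from the reactant at its lowest located minimum, by 0.0 kcal/mol: the two values count as about the same. For the remaining pair of levels, going from B3LYP-D3(BJ)/def2-SVP to ωB97X-D/def2-TZVP//B3LYP-D3(BJ)/def2-SVP, in electronic energy in the gas phase, moves the barrier, counted from the reactant at its lowest located minimum, by 0.1 kcal/mol: the two values count as about the same.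

Solvent comes last. The barrier, counted from the reactant at its lowest located minimum, rises by 1.1 kcal/mol on the way from the gas phase into a conductor-like polarizable continuum model of acetonitrile, at B3LYP-D3(BJ)/def2-SVP, in electronic energy. Turning to the other model of that solvent, the barrier, counted from the reactant at its lowest located minimum, rises by 1.3 kcal/mol on the way from the gas phase into the SMD (solvation model based on density) continuum model of acetonitrile, at B3LYP-D3(BJ)/def2-SVP, in electronic energy. For the second solvent on hand, the barrier, counted from the reactant at its lowest located minimum, moves by 0.6 kcal/mol on the way from the gas phase into a conductor-like polarizable continuum model of toluene, at B3LYP-D3(BJ)/def2-SVP, in electronic energy: the two values count as about the same.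

Where does the step lead? The path has a reaction energy that comes to -38.8 kcal/mol between the minima at the two ends of the path, in electronic energy at B3LYP-D3(BJ)/def2-SVP in the gas phase. The calculation finds a reaction energy that comes to -47.3 kcal/mol between the minima at the two ends of the path, in electronic energy at ωB97M-V/def2-TZVP//B3LYP-D3(BJ)/def2-SVP in the gas phase.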